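`O=[C:4](OCc1cc(C(F)(F)F)cc(C(F)(F)F)c1)[C@@:9]1([c:2]2ccccc2)[CH2:3][CH2:8][C@@H:7]([N:6]2CCC(c3ccc(F)cc3)CC2)[CH2:1][CH2:5]1`

Carbon C9 is quaternary: it carries a phenyl ring through C2 and an ester through C4, and that ester leads to a benzyl group bearing two trifluoromethyl groups. Across the ring, C7 carries a piperidine through N6, and that piperidine bears a fluorophenyl group at the far end. The whole molecule is this one: `O=[C:4](OCc1cc(C(F)(F)F)cc(C(F)(F)F)c1)[C@@:9]1([c:2]2ccccc2)[CH2:3][CH2:8][C@@H:7]([N:6]2CCC(c3ccc(F)cc3)CC2)[CH2:1][CH2:5]1`. The moving part is the ring C9-C5-C1-C7-C8-C3, with the four methylene carbons lying between the two substituted centres. What happens here is a cyclohexane ring leaving its chair. Both ends of the path carry the same bonds, and the task is to forecast the motion from the drawing and then test that forecast. The neural network potential OrbMol v2 gave both geometries and energies.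

The forecaster began from the parent cyclohexane, whose chair climbs through a half-chair-like barrier to a twist-boat, and took that profile as the baseline. It saw the ester carbon C4 pressing on the axial hydrogens across the ring, a moderate strain because the flat ester could turn away, and judged that leaving the chair would release part of it. It noted that the equatorial phenyl had to twist to avoid the ester, and it mistakenly held that the crowded centre at C9 preferred a wider ring angle (a quaternary carbon in fact favours a slightly narrower one), so it judged that side easier to flatten. Against this, it reasoned that eclipsing bonds beside a quaternary carbon cost more than beside a methylene, so the best path flattened the ring away from C9, near C7, or left C9 relaxed. The piperidine on C7 looked remote, able to settle pseudo-equatorially in the twist-boat for little penalty. The long benzyl ester and fluorophenyl arms looked like spectators, apart from some lost dispersion contact. On balance it expected a barrier near the parent's and an end slightly less uphill than the parent's.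

What does the calculation find at the two ends of the path? From the chair the ring moves to a boat-like form. In the chair, C4 on C9 is axial, C2 on C9 is equatorial and N6 on C7 is equatorial. The potential imitates ωB97M-V in def2-TZVPD. Whether this chair is the lower of the two was not computed. What, then, does the motion cost? The scale is gas-phase electronic energy, from the starting form. The path from the chair to the saddle point carries a barrier of 10.4 kcal/mol. The barrier is that of a single initial conformer. On the barrier the forecaster gave 10.2 kcal/mol, which is 0.2 kcal/mol too low. The end lies 6.3 kcal/mol above the start. On the end minus the start the forecaster offered 4.8 kcal/mol, which is 1.5 kcal/mol too low. The same profile also holds a barrier of 4.1 kcal/mol for the way back. The total pucker of the ring moves from 0.57 Å through 0.59 Å in the transition state to 0.75 Å. Other ways out of this chair, and the other chair, were not computed.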